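The ring of `CC(C)[C:7]1=[CH:2][CH2:12][CH2:4][CH:10]=[C:13]1C` has six members, and its substituents sit on neighbouring carbons: an isopropyl group on C7 and a methyl group on C13. C7 carries a double bond to C2, and C13 a double bond to C10. The two remaining ring carbons, C12 and C4, are bonded to each other and stand next to C2 and C10 respectively. Each is a methylene carbon, and the hydrogens that react are H12 on C12 and H4 on C4. Neither of these two carbons bears a substituent. In the other molecule, `Cl[C:8]#[CH:5]`, chlorine sits on C8, C5 bears a hydrogen of its own, and a triple bond joins the two carbons.

The whole step as drawn is `CC(C)[C:7]1=[CH:2][CH2:12][CH2:4][CH:10]=[C:13]1C.Cl[C:8]#[CH:5]>>CC(C)[c:7]1[c:13](C)[cH:10][cH:4][cH:12][cH:2]1.Cl[CH:8]=[CH2:5]`. As drawn, from left to right, this step is a transfer of two hydrogens from a cyclohexadiene to an alkyne, drawn as one step.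

Reading the two sides against each other, H12 moves from C12 to C8, the carbon with the chlorine, and H4 moves from C4 to C5. Two bonds form, H4-C5 and H12-C8, and two break, H4-C4 and C12-H12. The ring ends up in `C[c:13]1[cH:10][cH:4][cH:12][cH:2][c:7]1C(C)C`, with the isopropyl group and the methyl group still on C7 and C13. The other product is `[CH2:5]=[CH:8]Cl`, with a double bond between C5 and C8.

What the drawing leaves open is how these four bonds move along the path, where the transition state stands, and how much energy it takes to reach it. Unless something else is named, an energy here is an electronic energy at B3LYP-D3(BJ)/def2-SVP in the gas phase and a barrier is counted from the complex of the two partners. By bond order is meant the Wiberg bond order in the IAO basis, by charge the IAO charge.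

Where on the path does the transition state lie? The transition state is reached at 44% of the stretch of the path in which the bonds change. How far have the four bonds moved there? At the transition state the four forming and breaking bonds stand, on average, at 31% of their change in bond order; under 40% counts as early and over 60% as late, so it is early; the per cent of the stretch measures something else, the place on the way.

Do the two breaking bonds, C12-H12 and H4-C4, change together or one after the other? Along the path C12-H12 and H4-C4 change together. How do they stand against each other at the transition state? C12-H12 and H4-C4 are about equally far along at the transition state. And the two forming bonds, H12-C8 and H4-C5? At the transition state, H12-C8 and H4-C5 are about equally far along.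

How high is the transition state? The calculation finds a barrier that comes to 27.1 kcal/mol in electronic energy above the complex of the two partners at B3LYP-D3(BJ)/def2-SVP in the gas phase. Beside it stands a barrier that comes to 36.5 kcal/mol in electronic energy above the complex of the two partners at ωB97M-V/def2-TZVP//B3LYP-D3(BJ)/def2-SVP in the gas phase.

Along the path, the atoms to watch are H4, with its bonds to C4 and C5, and H12, with its bonds to C12 and C8. 49% of the way along the stretch of the path in which the bonds change, the electronic energy at B3LYP-D3(BJ)/def2-SVP in the gas phase lies 25.4 kcal/mol above the complex of the two partners; H4-C5 measures 1.50 Å (bond order 0.38), H12-C8 measures 1.41 Å (0.42), H4-C4 measures 1.30 Å (0.53), C12-H12 measures 1.32 Å (0.50). C5 and C8 are the carbons to read again. 96% of the way along that stretch, the energy lies at -32.9 kcal/mol; H4-C5 measures 1.09 Å (bond order 0.90), H12-C8 measures 1.07 Å (0.87), H4-C4 measures 1.97 Å (0.04), C12-H12 measures 1.74 Å (0.07). The point at 96% of that stretch is not the path's end: its energy stands 29.5 kcal/mol above the minimum at the product end of the path. The calculation gives a reaction energy of -62.4 kcal/mol in electronic energy between the minima at the two ends of the path at B3LYP-D3(BJ)/def2-SVP in the gas phase.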